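Let us put the two molecules on the board, `Br[c:2]1[cH:6][cH:8]o[cH:9]1` and `CS(=O)(=O)[C:7](C)=[CH2:3]`. In the ring, C2 carries the bromine and C6 beside it carries a hydrogen. C9 stands between C2 and the ring oxygen, and C8 stands between C6 and that same oxygen. The two carbons beside the oxygen have different neighbours: C9 has the bromine-bearing carbon, and C8 has C6. In the other molecule, C7 carries a methyl group and a methylsulfonyl group, and C3 is a methylene end, joined to C7 by the double bond.

Which bonds must form? One new bond closes at C8, another at C9, and they go to the two ends of that double bond. We have two pairings. In the para pairing, C8-C7 and C9-C3 form. The whole change looks like this: `Br[c:2]1[cH:6][cH:8]o[cH:9]1.CS(=O)(=O)[C:7](C)=[CH2:3]>>CS(=O)(=O)[C@@:7]1(C)[C@H:8]2O[C@H:9]([C:2](Br)=[CH:6]2)[CH2:3]1`. In the meta pairing, C8-C3 and C9-C7 form. In every case C7-C3 drops to a single bond, and C6-C2 rises to a double bond. Each pairing comes in two shapes, exo and endo, and we have four paths: exo para, exo meta, endo para and endo meta. The two paths of one pairing make the same bonds and go by different names. In all four the reacting atoms form a ring of six atoms.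

What should we look for in the structures? The forecaster reasoned that the sulfonyl group would pull electron density from the double bond and would make C3 the most electrophilic site. It reasoned that the bromine would make C9 the richest end of the ring. The pairing of C9 with C3 and C8 with C7 should then be the electronic choice. The forecaster argued that C7 and its two groups should also stay clear of the bromine. Both para paths should lie below both meta paths. The forecaster thought that the sulfonyl group would ask for more room than the methyl group. It expected that the exo path would lie slightly below the endo path in both pairings. That would give a rising row of exo para, endo para, exo meta and endo meta.

Energies are given in electronic energy at ωB97M-V/def2-TZVP//B3LYP-D3(BJ)/def2-SVP in the gas phase, unless something else is named, and a barrier is counted from the separated molecules. The blind forecast that the barriers would rise in the order the exo para path, the endo para path, the exo meta path and the endo meta path does not hold: in rising order of the barrier in electronic energy above the separated molecules at ωB97M-V/def2-TZVP//B3LYP-D3(BJ)/def2-SVP in the gas phase: the endo para path, 15.4 kcal/mol; the exo para path, 17.2 kcal/mol; the endo meta path, 18.4 kcal/mol, and the exo meta path, 18.4 kcal/mol, about the same.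

Within the para pairing, the barrier in electronic energy above the separated molecules at ωB97M-V/def2-TZVP//B3LYP-D3(BJ)/def2-SVP in the gas phase of the endo para path lies 1.8 kcal/mol below that of the exo para path. The endo para path is favoured over the exo para path, of the paths computed. Across the board we have a range of 3.0 kcal/mol between the lowest and the highest value of the barrier in electronic energy above the separated molecules at ωB97M-V/def2-TZVP//B3LYP-D3(BJ)/def2-SVP in the gas phase in the series.

Now we go to the transition states. How far have the new bonds come when each path reaches its saddle point? The bond orders are of Wiberg's kind, in the IAO basis, at B3LYP-D3(BJ)/def2-SVP. The transition state is central in all four paths.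

We take the exo para path. C8-C7 stands at 35% of its change in bond order at the transition state of the exo para path, and C9-C3 stands at 55% of its change in bond order. Set side by side, at the transition state of the exo para path, C8-C7 is less advanced than C9-C3. On average the two forming bonds stand at 45% of their change in bond order at the transition state of the exo para path.

The exo meta path comes next. C8-C3 stands at 53% of its change in bond order at the transition state of the exo meta path, and C9-C7 stands at 38% of its change in bond order. On average the two forming bonds stand at 45% of their change in bond order.

Then we turn to the endo para path. C8-C7 stands at 38% of its change in bond order at the transition state of the endo para path, and C9-C3 stands at 52% of its change in bond order. On average the two forming bonds stand at 45% of their change in bond order.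

The endo meta path remains. C8-C3 stands at 50% of its change in bond order at the transition state of the endo meta path, and C9-C7 stands at 41% of its change in bond order. On average the two forming bonds stand at 46% of their change in bond order.

Another measure of the same saddle points is the synchronicity. The two exo paths come to a synchronicity of 0.78 at the transition state of the exo para path and a synchronicity of 0.84 at the transition state of the exo meta path. The two endo paths come to a synchronicity of 0.85 at the transition state of the endo para path and a synchronicity of 0.90 at the transition state of the endo meta path.

A second column of barriers goes on the board. We write down a barrier on the exo para path of 11.8 kcal/mol in electronic energy above the separated molecules at B3LYP-D3(BJ)/def2-SVP in the gas phase. Under it goes a barrier on the exo meta path of 13.0 kcal/mol in electronic energy above the separated molecules at B3LYP-D3(BJ)/def2-SVP in the gas phase. Then comes a barrier on the endo para path of 9.7 kcal/mol in electronic energy above the separated molecules at B3LYP-D3(BJ)/def2-SVP in the gas phase. Beneath that we add a barrier on the endo meta path of 12.7 kcal/mol in electronic energy above the separated molecules at B3LYP-D3(BJ)/def2-SVP in the gas phase.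

Now the reaction energies. The product `C[C@@]1(S(C)(=O)=O)C[C@@H]2O[C@H]1C=C2Br` comes with a reaction energy on the exo para path of -18.8 kcal/mol in electronic energy between the separate, relaxed molecules of the two sides at ωB97M-V/def2-TZVP//B3LYP-D3(BJ)/def2-SVP in the gas phase. The product `C[C@]1(S(C)(=O)=O)C[C@@H]2C=C(Br)[C@H]1O2` comes with a reaction energy on the exo meta path of -18.4 kcal/mol in electronic energy between the separate, relaxed molecules of the two sides at ωB97M-V/def2-TZVP//B3LYP-D3(BJ)/def2-SVP in the gas phase. For `C[C@@]1(S(C)(=O)=O)C[C@H]2O[C@@H]1C=C2Br` the calculation has a reaction energy on the endo para path of -17.4 kcal/mol in electronic energy between the separate, relaxed molecules of the two sides at ωB97M-V/def2-TZVP//B3LYP-D3(BJ)/def2-SVP in the gas phase. For `C[C@]1(S(C)(=O)=O)C[C@H]2C=C(Br)[C@@H]1O2` we write a reaction energy on the endo meta path of -16.2 kcal/mol in electronic energy between the separate, relaxed molecules of the two sides at ωB97M-V/def2-TZVP//B3LYP-D3(BJ)/def2-SVP in the gas phase.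

Does the reaction energy go along with the barrier here?

Among the four paths, in two of the three pairs that differ in both, the lower barrier in electronic energy above the separated molecules at ωB97M-V/def2-TZVP//B3LYP-D3(BJ)/def2-SVP in the gas phase goes with the lower reaction energy between the separate, relaxed molecules of the two sides, in the other one with the higher: the two do not go one way together; in two further pairs the barrier differs though the reaction energy does not.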